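What sits on the reacting atoms? Drawn out, the step is `C[C:5](=[CH2:6])[C:7](Cl)=[CH2:3].FC(F)C[CH:4]=[O:8]>>C[C:5]1=[C:7](Cl)[CH2:3][C@H:4](CC(F)F)[O:8][CH2:6]1`. On one side, a chlorine stands on C7 and a methyl group on C5, while C3 and C6 are bare methylene ends. On the other side, C4 is an aldehyde carbon, and it carries a chain whose difluoromethyl group stands one carbon away from the carbonyl. C3-C4 and C6-O8 must form. C4-O8 drops to a single bond, as do C5-C6 and C3-C7, and C7-C5 rises to a double bond.

The step drawn here, read from left to right, is a hetero-Diels-Alder reaction of a diene with a heterodienophile.

What can be said before any calculation? The forecaster reasoned that this aldehyde should be a poor partner without an acid catalyst. The forecaster thought its carbon-oxygen double bond strong and its carbon only moderately electrophilic. It reasoned that the difluoromethyl group should make C4 more electrophilic and help a little. The forecaster judged that the methyl group on C5 should favour the attachment of oxygen at C6 (probably a mistake, since a methyl group there usually directs the aldehyde carbon to that end), and that the chlorine on C7 should lower the nucleophilicity of the diene somewhat. The forecaster concluded that the costs should outweigh the help. The forecaster reasoned that trading two pi bonds for two new single bonds should release energy. It argued that the strong carbon-oxygen pi bond should keep the gain smaller than in an all-carbon case.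

A number means nothing until its convention is fixed: unless something else is named, barriers are counted from the separated molecules and given in electronic energy, in the gas phase, at ωB97M-V/def2-TZVP//B3LYP-D3(BJ)/def2-SVP. The calculation gives a barrier of 22.6 kcal/mol at ωB97M-V/def2-TZVP//B3LYP-D3(BJ)/def2-SVP in the gas phase, in electronic energy, above the separated molecules. The blind forecast of 27.0 kcal/mol for the barrier in electronic energy above the separated molecules at ωB97M-V/def2-TZVP//B3LYP-D3(BJ)/def2-SVP in the gas phase was 4.4 kcal/mol too high.

Is a bare electronic energy the right quantity, though? Zero-point energy is the vibrational energy that a molecule keeps even at absolute zero. With it included, the saddle point has a barrier of 24.4 kcal/mol at ωB97M-V/def2-TZVP//B3LYP-D3(BJ)/def2-SVP in the gas phase, in electronic energy with zero-point energy, above the separated molecules. Enthalpy comes next, with a barrier of 23.7 kcal/mol at ωB97M-V/def2-TZVP//B3LYP-D3(BJ)/def2-SVP in the gas phase, in enthalpy, above the separated molecules. What of free energy? The harmonic treatment yields a barrier of 37.4 kcal/mol at ωB97M-V/def2-TZVP//B3LYP-D3(BJ)/def2-SVP in the gas phase, in free energy (harmonic, 1 atm), above the separated molecules. And the low modes? Their separate treatment leads to a barrier of 38.2 kcal/mol at ωB97M-V/def2-TZVP//B3LYP-D3(BJ)/def2-SVP in the gas phase, in free energy (low modes after Grimme, 1 atm), above the separated molecules. Does the standard state count for anything? Changing it yields a barrier of 35.5 kcal/mol at ωB97M-V/def2-TZVP//B3LYP-D3(BJ)/def2-SVP in the gas phase, in free energy (harmonic, 1 M), above the separated molecules. Beside that stands a barrier of 36.3 kcal/mol at ωB97M-V/def2-TZVP//B3LYP-D3(BJ)/def2-SVP in the gas phase, in free energy (low modes after Grimme, 1 M), above the separated molecules.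

What does a change of method do to the number? Keeping the structures of the saddle point and of the minima on both sides as B3LYP-D3(BJ)/def2-SVP gave them, the barrier in electronic energy above the separated molecules in the gas phase is 16.6 kcal/mol at B3LYP-D3(BJ)/def2-SVP, 14.7 kcal/mol at PBE0-D3(BJ)/def2-SVP, 17.4 kcal/mol at PBE0-D3(BJ)/def2-TZVP, 23.5 kcal/mol at ωB97X-D/def2-TZVP and 22.6 kcal/mol at ωB97M-V/def2-TZVP. Each value still has to be set against the level that made the geometries. In electronic energy in the gas phase, the change from B3LYP-D3(BJ)/def2-SVP to PBE0-D3(BJ)/def2-SVP//B3LYP-D3(BJ)/def2-SVP lowers the barrier, counted from the separated molecules, by 1.9 kcal/mol. Next, in electronic energy in the gas phase, the change from B3LYP-D3(BJ)/def2-SVP to PBE0-D3(BJ)/def2-TZVP//B3LYP-D3(BJ)/def2-SVP moves the barrier, counted from the separated molecules, by 0.8 kcal/mol: the two values count as about the same. Finally, in electronic energy in the gas phase, the change from B3LYP-D3(BJ)/def2-SVP to ωB97X-D/def2-TZVP//B3LYP-D3(BJ)/def2-SVP raises the barrier, counted from the separated molecules, by 6.9 kcal/mol.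

Where does the step lead? The path shows a reaction energy of -25.0 kcal/mol at B3LYP-D3(BJ)/def2-SVP in the gas phase, in electronic energy, between the minima at the two ends of the path. It also shows a reaction energy of -26.7 kcal/mol at ωB97M-V/def2-TZVP//B3LYP-D3(BJ)/def2-SVP in the gas phase, in electronic energy, between the minima at the two ends of the path. The two sides have a reaction energy of -32.9 kcal/mol at ωB97M-V/def2-TZVP//B3LYP-D3(BJ)/def2-SVP in the gas phase, in electronic energy, between the separate, relaxed molecules of the two sides. The blind forecast of -17.0 kcal/mol for the reaction energy in electronic energy between the separate, relaxed molecules of the two sides at ωB97M-V/def2-TZVP//B3LYP-D3(BJ)/def2-SVP in the gas phase was 15.9 kcal/mol too high.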